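Student: What can I read off this ring, and which bonds change when it gives up two of its hydrogens?

Tutor: Start with the groups. In `CC(C)[C:1]1=[CH:3][CH2:8][CH:6]=[C:10](C)[CH2:7]1>>CC(C)[c:1]1[cH:3][cH:8][cH:6][c:10](C)[cH:7]1.[H][H]` an isopropyl group sits on C1 and a methyl group on C10, and both of these carbons stand next to C7.

As drawn, from left to right, this step is a loss of dihydrogen from a cyclohexa-1,4-diene to an arene.

The ring of the diene has six carbons, in the order C1, C3, C8, C6, C10, C7. It holds two double bonds, C1-C3 and C6-C10, and two methylene carbons, C8 and C7, which stand opposite each other. C8 carries H8 and a second hydrogen. Its neighbours, C3 and C6, each carry one hydrogen and no other group. C7 carries H7 and a second hydrogen. Its neighbours are C1, with the isopropyl group, and C10, with the methyl group. Neither of the two groups is attached to C8 or C7 itself.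

Now the changes. The H8-C8 bond breaks, and the C7-H7 bond breaks. H8-H7 forms, and this one new bond joins the two hydrogens into a molecule of their own, apart from the ring. Around C8, the bonds C8-C6 and C8-C3 gain double-bond character. Around C7, the bonds C10-C7 and C7-C1 gain double-bond character. C6-C10 and C1-C3, double as drawn in the diene, lose double-bond character.

The product ring is the arene `C[c:10]1[cH:6][cH:8][cH:3][c:1](C(C)C)[cH:7]1`: what is new in it is a benzene ring in place of the two separate double bonds, with one hydrogen each on C8 and C7. The other product is dihydrogen, `[H][H]`.

B3LYP-D3(BJ)/def2-SVP, gas phase, for energies, geometries and harmonic frequencies alike; in this class one molecule passes through the saddle point, and both barriers count from the reactant at its lowest located minimum. Zero-point energy is what a molecule's vibrations keep at absolute zero; a barrier takes in its change from starting point to saddle point. This reaction's barrier: 46.2 kcal/mol in electronic energy, 41.6 kcal/mol with zero-point energy; the correction is -4.6 kcal/mol. In the 74 reactions counted for this class the median correction is -4.6 kcal/mol, four in five from -5.0 kcal/mol to -4.4 kcal/mol. For a further reaction of the class: its electronic barrier less 4.6 kcal/mol, margin 0.4 kcal/mol: enough in at least four of five counted reactions. Here: 41.6 kcal/mol with the median correction, 41.6 kcal/mol by the calculation: 0.0 kcal/mol apart, inside the margin.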